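Where between its two ends does the saddle point of this step sit? The step as drawn: `C[BH-:8](C)[N+:5](c1ccco1)=[CH2:1]>>C[B:8](C)[N:5](c1ccco1)[CH3:1]`. As drawn, from left to right, this step is a hydride shift from boron to carbon in the Lewis adduct of a borane and an imine. The step starts from the Lewis adduct of the borane and the imine, and the B-N bond stays; the saddle point and the path are computed here for that adduct alone, in the gas phase.

On the left, B8 carries two methyl groups and H8, holds a formal minus charge and is bonded to N5. N5 holds a formal plus charge and bears a furan ring and a double bond to the methylene carbon C1. On the right both formal charges are gone and C1 is a methyl group on N5. Reading across, H8-C1 forms, B8-H8 breaks and C1-N5 drops to a single bond. B8-N5 is drawn single on both sides.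

Open questions: how long are the two reacting bonds at the saddle point, what is moving there, and how high is the climb? The optimised saddle point has H8-C1 at 1.85 Å and B8-H8 at 1.26 Å at the transition state. For scale, the two ends supply B8-H8 measuring 1.23 Å at the reactant end of the path and H8-C1 measuring 1.09 Å at the product end of the path. It has a single imaginary frequency of 383i cm-1, and H8-C1 makes up 98% of the stretching of the two forming and breaking bonds in the imaginary mode.

By bond order is meant the Wiberg bond order in the IAO basis, by charge the IAO charge, at B3LYP-D3(BJ)/def2-SVP. How far has each bond come? H8-C1 has covered 13% of the way to its product bond order at the transition state, and B8-H8 has covered 21% of the way to its product bond order. On average the two forming and breaking bonds stand at 17% of their change in bond order, with a synchronicity of 0.74 at the transition state. Of the bonds at N5, the calculation has C1-N5 with a bond order of 1.45 at the transition state and B8-N5 with a bond order of 0.45.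

What charge does H8 carry on the way over? The calculation places -0.06 e on H8 at the reactant end of the path, then 0.02 e on H8 at the transition state.

Between reactant and product, the saddle point is early, and the path runs in one stage.

Now the height. Unless something else is named, barriers are counted from the minimum at the reactant end of the path and given in electronic energy, in the gas phase, at M06-2X/def2-TZVP//B3LYP-D3(BJ)/def2-SVP. The calculation gives a 21.5 kcal/mol barrier above the minimum at the reactant end of the path, in electronic energy at M06-2X/def2-TZVP//B3LYP-D3(BJ)/def2-SVP in the gas phase. Where does the step end? The step ends at a reaction energy of -40.3 kcal/mol between the minima at the two ends of the path, in electronic energy at M06-2X/def2-TZVP//B3LYP-D3(BJ)/def2-SVP in the gas phase.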